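Which bonds have to be made and which broken in `COC(=O)[c:8]1c(=O)o[cH:1][cH:4][cH:7]1.COC[CH:3]=[CH2:2]>>COC[C@H:3]1[C@H:1]2OC(=O)[C@:8](C(=O)OC)([CH:7]=[CH:4]2)[CH2:2]1`? Two bonds form, C8-C2 and C1-C3, and no bond breaks. As drawn, from left to right, this step is a Diels-Alder reaction of a 2-pyrone with an alkene.

Take the two molecules one at a time. What is the pyrone `COC(=O)c1cccoc1=O`? It is a six-membered ring with one oxygen in it and a lactone carbonyl beside that oxygen. Now walk round the ring with the labels in place: `COC(=O)[c:8]1c(=O)o[cH:1][cH:4][cH:7]1`. C8 carries the methoxycarbonyl group, a methyl ester, and stands right next to the lactone carbonyl carbon. From C8 you go on to C7, then C4, then C1, and C1 is the carbon bonded to the ring oxygen. C7, C4 and C1 each carry one hydrogen. Drawn with localised double bonds, the ring has one between C8 and C7 and one between C4 and C1: that is your diene, with C8 and C1 as its two ends. So one end bears the ester and adjoins the lactone carbonyl, and the other end bears a hydrogen and the ring oxygen.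

And the alkene `C=CCOC`? Look at it with its labels: `COC[CH:3]=[CH2:2]`. C2 is a methylene end with two hydrogens. C3 carries one hydrogen and a methoxymethyl group. Which end goes where? As drawn, C2 bonds to C8 and C3 bonds to C1. The methylene end meets the carbon with the ester, and the carbon with the methoxymethyl group meets the carbon with the ring oxygen.

What happens to the rest of the skeleton? C2-C3 drops to a single bond. C8-C7 drops to a single bond, and so does C4-C1. C7-C4 rises to a double bond.

What do you get? You get the product `COC[C@@H:3]1[CH2:2][C@@:8]2(C(=O)OC)[CH:7]=[CH:4][C@@H:1]1OC2=O`. In it, C1 and C8 are bridgeheads joined by three two-atom bridges: the lactone oxygen with the carbonyl carbon, C4 with C7, and C3 with C2. C8 now bears the ester, the lactone carbonyl, C7 and C2. C1 bears the ring oxygen, C3, C4 and a hydrogen. C3 still carries the methoxymethyl group.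

Counted from the complex of the two partners, the energies are electronic, at B3LYP-D3(BJ)/def2-SVP in the gas phase; how far a bond has come is measured by the share made of its change in Wiberg bond order from end to end of the path. The barrier comes to 21.6 kcal/mol, the reaction energy to -19.9 kcal/mol. At the saddle point C8-C2 measures 2.26 Å (bond order 0.35) and C1-C3 measures 2.14 Å (bond order 0.41). There the two forming bonds have come 40% of their way on the mean; in its class, 181 steps computed alike, the median is 40% and eight of ten lie between 37% and 43%: this step lies inside that span. Cut in two at their median reaction energy, -14.4 kcal/mol, these steps stand so: the more downhill half has its saddle points at a median of 40%, the other half at 41%: within a point of each other: in this class the two halves do not part; this step is of the more downhill half. Three classes computed alike, in the order of their median reaction energies, each with that median and with the median of how far the bonds have come at its saddle points: 80 steps of the kind an oxidation of a sulfide or thiophene at sulfur by a peracid: -41.9 kcal/mol, 26%; this step's own class, 181 steps: -14.4 kcal/mol, 40%; 98 steps of the kind a loss of carbon dioxide from a 1,3,4-oxadiazol-2(3H)-one to a nitrile imine: +38.4 kcal/mol, 69%. Eight of ten or more of the steps of this step's class keep within 3 points of its median; allow for as much on a next step of the class. This step's reaction energy is better taken from ωB97M-V/def2-TZVP, which on the same geometries gives -27.3 kcal/mol. At ωB97M-V/def2-TZVP the median reaction energy for this step's class would be about -21 kcal/mol in place of -14.4 kcal/mol. At ωB97M-V/def2-TZVP the median reaction energy for the oxidation of a sulfide or thiophene at sulfur by a peracid would be about -52 kcal/mol in place of -41.9 kcal/mol.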